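`C[CH:5]=[N+:4]=[N-:3].CC[C:9](C)=[CH2:1]`

Two new bonds have to be made, C5-C9 and N3-C1, and no bond is lost outright. In the same step, C5-N4 drops to a single bond and C9-C1 drops to a single bond.

The two partners are diazoethane, `CC=[N+]=[N-]`, and a terminal alkene, `C=C(C)CC`. With its labels, diazoethane reads `C[CH:5]=[N+:4]=[N-:3]`. It is a chain of three heavy atoms, C5, N4 and N3, with one methyl group and one hydrogen on C5. As drawn, the central atom N4 carries a formal positive charge and the terminal atom N3 a formal negative charge. With its labels, the alkene reads `CC[C:9](C)=[CH2:1]`. Its double bond joins C9 and C1. C1 is a methylene end with two hydrogens and no other substituent. C9 has no hydrogen and carries one methyl group and one ethyl group, so both substituents of the alkene stand directly on a reacting atom.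

The product is `CC[C@]1(C)CN=N[C@@H]1C`, or with its labels `CC[C@@:9]1(C)[C@@H:5](C)[N:4]=[N:3][CH2:1]1`. It is a neutral ring of five atoms, which read C9, C5, N4, N3, C1 and back to C9. The formal charges of diazoethane have no counterpart in it. N4 and N3 are drawn with a double bond between them, in the ring as in the open chain. The methyl group and the hydrogen of diazoethane stay on C5, which is now a ring carbon bonded to N4. The methyl and ethyl groups stay on C9, now a quaternary ring carbon next to C5. The two substituted carbons are therefore neighbours in the ring, and C1 is the ring methylene between C9 and N3. C5 and C9 are both stereocentres, and the product is drawn as a single stereoisomer.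

A card of this reaction's class is counted over 55 reactions that we have computed ourselves, each with a path that joins its two ends; each is, as drawn, a 1,3-dipolar cycloaddition of a diazo compound to an alkene; all of them are computed here along the path that bonds the substituted carbon of the alkene to the carbon end of the dipole, pair a diazo compound with a 1,1-disubstituted alkene, and vary in the group on the diazo carbon and in the second group on the carbon that bears a methyl group. Energies are electronic energies at ωB97M-V/def2-TZVP//B3LYP-D3(BJ)/def2-SVP in the gas phase; a barrier counts from the separated molecules. On the card the middle eight tenths of the barriers run from 13.5 kcal/mol to 24.3 kcal/mol, around a median of 18.8 kcal/mol. With each member left out in turn, the median of the others misses its barrier by 3.3 kcal/mol on the mean and comes within two kcal/mol for 47% of them. Made without this reaction, the estimate is 19.0 kcal/mol. Computed for this reaction itself, the barrier is 18.4 kcal/mol. That lies inside the span of the card's middle eight tenths. The estimate is 0.6 kcal/mol too high; this miss is smaller than the card's mean error, 3.3 kcal/mol. At the saddle point, C5-C9 measures 2.23 Å to 2.31 Å in eight of ten of the card's reactions, 2.27 Å by the card's estimate and 2.29 Å in the calculation; N3-C1 measures 2.04 Å to 2.27 Å in eight of ten of the card's reactions, 2.12 Å by the card's estimate and 2.24 Å in the calculation. As judged by how far its bonds have changed, the saddle point is early.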